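Student: In what sequence do the two hydrogens travel in this transfer, and how high is the hill?

Begin with what the drawings show. The acceptor `O[N:9]=[CH2:1]` has a double bond between a methylene carbon, C1, and a nitrogen, N9, and N9 bears a hydroxyl group. The other partner, `C[CH2:7][CH2:5]N`, is a saturated chain. Its carbon C5 carries the amino group and the hydrogen H5. The neighbouring carbon C7 carries a methyl group and the hydrogen H7. Written out whole, the step is `O[N:9]=[CH2:1].C[CH2:7][CH2:5]N>>O[NH:9][CH3:1].C/[CH:7]=[CH:5]/N`. Two bonds form: C1-H5 forms and N9-H7 forms. Two bonds break: H5-C5 breaks and H7-C7 breaks. C5-C7 rises to a double bond, and C1-N9 drops to a single bond. The reacting atoms make a ring of six atoms at the transition state. The products are `CNO` and `C/C=C/N`.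

What would someone expect who sees the structures alone? A forecaster tried exactly that. The forecaster reasoned that the amino group on C5 could steady positive character at that carbon as H5 departs like a hydride toward C1. It thought that H7 has no such help and would move to N9 as a proton only once that nitrogen had picked up negative character. C1-H5 was therefore expected to change before H7-C7, and the path was expected to run in two stages around one saddle point. The forecaster judged the reaction to be close to thermoneutral, so the transition state should be central. The forecaster argued that breaking two strong bonds to hydrogen in the same step would be costly, and it expected the amino group to ease that cost somewhat.

Now walk along the path itself. Two conventions are needed for that. For the energies, barriers are counted from the complex of the two partners; unless something else is named they are given in electronic energy, in the gas phase, at B3LYP-D3(BJ)/def2-SVP. For the bonds, by bond order is meant the Wiberg bond order in the IAO basis.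

Look at a point near the reactant end and ask where each hydrogen stands between its old carbon and its new atom: at 26% of the stretch of the path in which the bonds change the electronic energy at B3LYP-D3(BJ)/def2-SVP in the gas phase is 27.2 kcal/mol above the complex of the two partners, with C1-H5 at 1.65 Å (bond order 0.16), N9-H7 at 1.78 Å (0.08), H5-C5 at 1.18 Å (0.77), H7-C7 at 1.10 Å (0.86).

Next, find the top of the hill. In the calculation the transition state comes at 56% of the stretch of the path in which the bonds change. On its character: the blind forecast that the transition state would be central holds: judged by how far the bond changes have come, the transition state is central. The climb to it comes out as a barrier in electronic energy above the complex of the two partners at B3LYP-D3(BJ)/def2-SVP in the gas phase that comes to 43.4 kcal/mol. A single-point energy on the same geometry gives a barrier in electronic energy above the complex of the two partners at ωB97M-V/def2-TZVP//B3LYP-D3(BJ)/def2-SVP in the gas phase that comes to 52.8 kcal/mol. As for the height, the blind forecast of 39.0 kcal/mol for the barrier in electronic energy above the complex of the two partners at B3LYP-D3(BJ)/def2-SVP in the gas phase lies 4.4 kcal/mol under the calculated value.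

Beyond the top, look at the H7 pair of bonds and set them beside the H5 pair: at 75% of the stretch of the path in which the bonds change the electronic energy at B3LYP-D3(BJ)/def2-SVP in the gas phase is 36.3 kcal/mol above the complex of the two partners, with C1-H5 at 1.13 Å (bond order 0.85), N9-H7 at 1.27 Å (0.59), H5-C5 at 1.86 Å (0.09), H7-C7 at 1.46 Å (0.33).

That leaves your question about the sequence. For the H5 pair, C1-H5 reaches half of its change at 42% of the stretch of the path in which the bonds change, and H5-C5 reaches half of its change at 41% of that stretch. For the H7 pair, N9-H7 reaches half of its change at 68% of that stretch, and H7-C7 reaches half of its change at 68% of that stretch. The blind forecast that C1-H5 would change before H7-C7 along the path holds: along the path C1-H5 changes before H7-C7. Concerning the number of stages, the forecast that the path would run in two stages does not hold: the path has a single stage.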